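Around the reacting atoms of `[H]/N=C(/C)[NH:2][O:6][CH:3]=C>>[H]/N=C(/C)[N@@H+:2]([O-:6])[CH:3]=C`, N2 bears one hydrogen and is attached to the amidine carbon, which also holds a methyl group and a double bond to an imine nitrogen with its own hydrogen; O6 links N2 to C3, and C3 is the inner carbon of a vinyl group, with one hydrogen and a double bond to a methylene end. Sorted by what happens to the bonds, this step stands with steps that start from one molecule, from two public data sets, recomputed at one level, in which likewise a carbon-nitrogen bond forms and a carbon-oxygen bond breaks. The sorting looks at the changing bonds and at which of them share an atom, at nothing beyond in the molecule; the members hold up to 10 non-hydrogen atoms. The reactant is a neutral molecule with no ring: an amidine with a vinyloxy group on N2, in which O6 stands between N2 and C3 in the chain. Two bonds change in this step, one on each side of the reacting carbon. C3-O6 breaks, and the vinyl group leaves O6. N2-C3 forms, and the vinyl group is now attached to nitrogen. The product is neutral overall and carries two formal charges. N2 now bears four different substituents, namely the amidine carbon, hydrogen, O6 and C3, along with a formal positive charge, and it is drawn as a stereocentre. O6 is now bonded to N2 alone and bears a formal negative charge. Measured from the minimum at the reactant end of the path, the two barriers share one level, B3LYP-D3(BJ)/def2-SVP, which also gave geometries and harmonic frequencies; the gas counts as ideal, 1 atm, 298.15 K; in this class one molecule passes through the saddle point. A Gibbs free energy of activation adds to the electronic barrier the changes in zero-point energy, thermal enthalpy and, times minus the temperature, entropy. This step's barrier goes from 58.1 kcal/mol in electronic energy to 57.7 kcal/mol in free energy: by -0.4 kcal/mol. In the 111 steps counted for this class the median correction is -1.6 kcal/mol, four in five from -2.4 kcal/mol to -0.5 kcal/mol; this step's correction lies over that range. With only the electronic barrier of a further step in hand: take off 1.6 kcal/mol, keep 1.1 kcal/mol as margin; at least four of five counted steps lay inside. On this step the rule predicts 56.5 kcal/mol, the calculation finds 57.7 kcal/mol, 1.2 kcal/mol away, outside the margin.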